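Question: which bonds change in the step `C/[C:7](C1CC1)=[S+:8]\[O-:9].C[C:6]#[C:1]Br>>C[C@:7]1(C2CC2)[S:8][O:9][C:6](C)=[C:1]1Br`, and where does its barrier stand in its class? On the sulfine `C/[C:7](=[S+:8]\[O-:9])C1CC1`, C7 bears a methyl group and a cyclopropyl group; on the alkyne `C[C:6]#[C:1]Br`, C1 bears a bromine atom and C6 a methyl group. The step drawn here, read from left to right, is a 1,3-dipolar cycloaddition of a sulfine (a thiocarbonyl oxide) to an alkyne. This sulfine has two forms, and this step starts from the one with the larger group on carbon across from the oxygen; its barrier and reaction energy count from that form alone. In the sulfine, C7 is joined by a double bond to S8, which carries a formal positive charge, and S8 is joined to O9, which carries a formal negative charge. In the alkyne, C1 and C6 share a triple bond. Two bonds form: C7-C1 joins the sulfine carbon to the bromine-bearing alkyne carbon, and O9-C6 joins the sulfine oxygen to the methyl-bearing one. C7-S8 drops to a single bond, and C1-C6 becomes a double bond. The product `C[C:6]1=[C:1](Br)[C@@:7](C)(C2CC2)[S:8][O:9]1` is a five-membered ring, running through C7, S8, O9, C6 and C1, and it carries no formal charges. C7 is a stereocentre in the product as drawn. Nothing was optimised in a solvent model: the gas-phase geometries are kept, and the energy in such a model is computed on them as they are; barriers are heights above the separated molecules; one level serves throughout, B3LYP-D3(BJ)/def2-SVP, and the energies are electronic. From the gas phase to a conductor-like polarizable continuum model of acetonitrile this step's barrier goes from 12.4 kcal/mol to 15.8 kcal/mol; the shift with the change of medium is +3.4 kcal/mol. Across the 695 steps counted in this class, the barrier shifts by a median of +3.1 kcal/mol, in eight of ten steps by +1.5 kcal/mol to +4.2 kcal/mol; this step is one of the counted; it lies within that span. For a further step that belongs to this class, its barrier in the gas phase plus 3.1 kcal/mol stands for the one in the conductor-like model of acetonitrile, plus or minus 1.6 kcal/mol, the farthest that the span runs from its median; what the margin covers is the shift's spread among the counted steps, not a model's error; with 1.6 kcal/mol of margin on 3.1 kcal/mol, eight cases of ten share the sign of the shift, while its size runs from +1.5 kcal/mol to +4.2 kcal/mol. On the present step 12.4 kcal/mol plus 3.1 kcal/mol comes out at 15.5 kcal/mol; the calculation in the conductor-like model of acetonitrile gives 15.8 kcal/mol, and that leaves 0.3 kcal/mol, inside the margin; the barrier in the gas phase, left as it is, lies 3.4 kcal/mol from the value computed in the conductor-like model of acetonitrile. A basis as small as def2-SVP describes oxidised sulfur poorly. With the geometries unchanged, a better level, ωB97M-V/def2-TZVP, gives this step a gas-phase barrier of 21.9 kcal/mol.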